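Let us start with what stands on the board. The open chain is `N/[CH:1]=[CH:5]\[C:9](O)=[CH2:7]`, and the four reacting carbons run C1, C5, C9, C7. C1 carries the amino group, C9 carries the hydroxyl group, C5 has only a hydrogen, and C7 is a terminal methylene end. The two ends of this chain are C1 and C7. In the product `N[C@H:1]1[CH2:7][C:9](O)=[CH:5]1` these two are joined, so a ring closes.

We go through the bonds one at a time. C1-C7 forms. C9-C7 drops to a single bond. C9-C5 rises to a double bond. C5-C1 drops to a single bond. The amino group now sits on a saturated ring carbon, and the hydroxyl group still sits on a doubly bonded carbon. At the saddle point the reacting atoms form a ring of four atoms.

Now we want an energy for this step, and we need to say how we count: the level is B3LYP-D3(BJ)/def2-SVP in the gas phase and the energies are given in electronic energy, unless something else is named; a barrier is counted from the minimum at the reactant end of the path. The saddle point and the minima on both sides of it were optimised at that level, and each of the two other levels is a single point on those geometries.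

That leaves us with questions for the board. How high is the barrier of this ring closure? How much does the number move when we keep the geometries and change the level? Which way does it go each time?

We take the shifts before the barriers. For the level that keeps the basis set, the calculation gives that going from B3LYP-D3(BJ)/def2-SVP to B3LYP/def2-SVP//B3LYP-D3(BJ)/def2-SVP, in electronic energy in the gas phase, moves the barrier, counted from the minimum at the reactant end of the path, by 0.3 kcal/mol, which counts as about the same. Next comes the third level, where the calculation gives that going from B3LYP-D3(BJ)/def2-SVP to M06-2X/def2-TZVP//B3LYP-D3(BJ)/def2-SVP, in electronic energy in the gas phase, raises the barrier, counted from the minimum at the reactant end of the path, by 2.7 kcal/mol.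

With the shifts on the board we write the barriers under them in the same order, and the calculation gives that the barrier in electronic energy above the minimum at the reactant end of the path in the gas phase, always with the saddle point and the minima on both sides as optimised at B3LYP-D3(BJ)/def2-SVP, comes to 50.1 kcal/mol at B3LYP-D3(BJ)/def2-SVP, 50.4 kcal/mol at B3LYP/def2-SVP and 52.7 kcal/mol at M06-2X/def2-TZVP.

What about the other end of the path, the ring against the open chain? At the geometry's own level the calculation gives a reaction energy of 17.4 kcal/mol in electronic energy between the minima at the two ends of the path at B3LYP-D3(BJ)/def2-SVP in the gas phase. The second level yields a reaction energy of 17.0 kcal/mol in electronic energy between the minima at the two ends of the path at B3LYP/def2-SVP//B3LYP-D3(BJ)/def2-SVP in the gas phase. For the third level we write down a reaction energy of 14.7 kcal/mol in electronic energy between the minima at the two ends of the path at M06-2X/def2-TZVP//B3LYP-D3(BJ)/def2-SVP in the gas phase.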